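Start with what hangs on the atoms that react in `C[C@@H:9]1[CH:5]=[C:2](C2CCCC2)[O:6]1>>C/[CH:9]=[CH:5]/[C:2](C1CCCC1)=[O:6]`: C9 carries a methyl group and a hydrogen, C5 carries one hydrogen, and C2 carries a cyclopentyl group. The step drawn here, read from left to right, is a four-electron ring opening of a 2H-oxete. The reactant is a ring of four atoms, with O6 joined to both C2 and C9 and a carbon-carbon double bond between C2 and C5. C9 is the stereocentre of the reactant, drawn as a single enantiomer. The product is an open-chain ketone whose carbonyl carbon C2 is joined directly to the alkene carbon C5. The O6-C9 bond breaks, which leaves O6 bonded to C2 alone as the ketone oxygen. O6-C2 rises to a double bond, C5-C9 rises to a double bond, and C2-C5 drops to a single bond. C9 is no stereocentre in the product, and the new alkene is drawn trans, with the methyl group and C2 on opposite sides. The barriers told here are electronic energies, all at B3LYP-D3(BJ)/def2-SVP; the structures are the gas-phase ones throughout, and a solvent model is laid on them in single-point calculations; each barrier stands above the reactant at its lowest located minimum. This step's barrier stands at 24.0 kcal/mol in the gas phase and at 22.2 kcal/mol in a conductor-like polarizable continuum model of acetonitrile; that makes a shift of -1.8 kcal/mol. Across the 318 steps counted in this class, eight of ten shifts lie from -2.4 kcal/mol to -0.8 kcal/mol, around a median of -1.7 kcal/mol; this step, itself counted, lies within that span. With a further step of the class in view, take 1.7 kcal/mol off its barrier in the gas phase to estimate the one in the conductor-like model of acetonitrile; the margin on that is 0.9 kcal/mol (so far does the span reach from its median); such a margin leaves the continuum model's own error aside; the margin of this class is larger than half of its median shift (0.9 kcal/mol against 1.7 kcal/mol): in eight of ten counted steps the barrier shifts the same way, by -2.4 kcal/mol at one end and -0.8 kcal/mol at the other. Worked through for this step, 24.0 kcal/mol less 1.7 kcal/mol equals 22.3 kcal/mol; the calculation in the conductor-like model of acetonitrile gives 22.2 kcal/mol, and that leaves 0.1 kcal/mol, inside the margin; with nothing taken off the gap would be 1.8 kcal/mol.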